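The forecaster could see the structures, the bonds that change, the level and the medium. It could see no number of the calculation, neither a length nor an energy.

What is drawn? The step runs `O=[C:2]1[CH2:5][C@@:4](c2ccccc2Cl)(C(F)(F)F)[O:3]1>>O=[C:2]=[CH2:5].FC(F)(F)[C:4](c1ccccc1Cl)=[O:3]`. As drawn, from left to right, this step is a [2+2] cycloreversion of a beta-lactone to a ketene and a carbonyl compound.

Which atoms take part? The reactant is a four-membered ring. Within it, the carbonyl carbon C2 is joined to the methylene carbon C5 and to the ring oxygen O3. C4 stands between C5 and O3. C4 is quaternary and carries the trifluoromethyl group and a chlorine-bearing aryl ring. C5-C4 and O3-C2 break. C5-C2 rises to a double bond in ketene, and C4-O3 rises to a double bond in the ketone.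

What should such a step cost? The forecaster reasoned that a concerted suprafacial path would be formally forbidden. The forecaster concluded that the step should pass through a strongly asynchronous transition state of zwitterion-like character. The forecaster argued that breaking two sigma bonds to reach ketene and the ketone would be strongly endothermic, and it reasoned that the forbidden character would add to that cost. The forecaster judged that the barrier would carry both burdens.

Which ring bond should stretch further? The forecaster pictured C4 growing electron-poor and C5 electron-rich on cleavage of C5-C4. The forecaster thought the aryl group on C4 would delocalize positive charge, and it thought negative charge on C5 would be enolate-like beside the carbonyl carbon C2. The forecaster reasoned that the trifluoromethyl group on C4 would oppose positive charge there and would leave the sequence of bond breaking unchanged. The forecaster judged O3-C2 to be the stronger and more polar ester bond. It expected C5-C4 to be already long at the transition state, and it expected O3-C2 to be only moderately extended.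

Where on the path should the transition state lie? The forecaster reasoned that the uphill product side would put it well along the path. It expected one bond to remain largely intact, and it concluded that the transition state would be central overall.

How long is the first of the breaking bonds in the calculation? The path starts from C5-C4 at 1.55 Å at the reactant end of the path and reaches C5-C4 at 2.23 Å at the transition state. The forecast of 2.15 Å for C5-C4 is 0.08 Å shorter than the calculated value and counts as a hit.

And the ester bond? Here the path starts from O3-C2 at 1.38 Å at the reactant end of the path and reaches O3-C2 at 1.83 Å at the transition state. The forecast of 1.85 Å for O3-C2 is 0.02 Å longer than the calculated value and counts as a hit.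

What motion carries the molecule across? The path runs in one stage. The saddle point has a single imaginary frequency of 539i cm-1. C5-C4 makes up 33% of the stretching of the two breaking bonds in the imaginary mode, and O3-C2 makes up 67% of the stretching of the two breaking bonds in the imaginary mode.

How high is the climb? The level is ωB97M-V/def2-TZVP//B3LYP-D3(BJ)/def2-SVP in the gas phase and the energies are given in electronic energy, unless something else is named; a barrier is counted from the minimum at the reactant end of the path. For the whole step the calculation finds a reaction energy in electronic energy between the minima at the two ends of the path at ωB97M-V/def2-TZVP//B3LYP-D3(BJ)/def2-SVP in the gas phase that comes to 32.8 kcal/mol. The climb to the saddle point comes out as a 62.1 kcal/mol barrier in electronic energy above the minimum at the reactant end of the path at ωB97M-V/def2-TZVP//B3LYP-D3(BJ)/def2-SVP in the gas phase. The blind forecast of 47.0 kcal/mol for the barrier in electronic energy above the minimum at the reactant end of the path at ωB97M-V/def2-TZVP//B3LYP-D3(BJ)/def2-SVP in the gas phase lies 15.1 kcal/mol under the calculated value.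

Last stands the question of the look of the saddle point. By bond order is meant the Wiberg bond order in the IAO basis, by charge the IAO charge, at B3LYP-D3(BJ)/def2-SVP. The calculation shows a C5-C4 bond order of 0.36 at the transition state and an O3-C2 bond order of 0.41. The remaining two ring bonds come in with a C5-C2 bond order of 1.36 and a C4-O3 bond order of 1.36. C5-C4 has covered 64% of the way to its product bond order, and O3-C2 has covered 60% of the way to its product bond order. At the transition state, C5-C4 and O3-C2 are about equally far along. By bond order, the step is thus less asynchronous than forecast, and the guess that one bond would remain largely intact does not hold. The two breaking bonds have made 62% of their change in bond order on average at the transition state. The blind forecast that the transition state would be central does not hold: the transition state is late.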